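`C=[C:5](O/[C:7](N)=[CH:3]/C)[NH2:8]`

Which bonds have to be made and broken at C5, C7, C3 and N8 in `C=[C:5](O/[C:7](N)=[CH:3]/C)[NH2:8]>>C=[C:5]1O[C@:7]1(N)[C@@H:3](C)[NH2:8]`? The steps of one class all share one pattern of changing bonds between the same elements; in this step a carbon-carbon bond forms, a carbon-nitrogen bond forms, a carbon-nitrogen bond breaks and a carbon-carbon double bond becomes a single bond; the members are steps that start from one molecule, taken from two public data sets and computed anew. In the steps of one class the same bonds change and the same ones share an atom; the members have at most 10 non-hydrogen atoms.

What do you start from? You start from one open-chain molecule in which one oxygen links two alkene carbons, C5 and C7. C5 carries a methylene end through its double bond, and it also carries the amino group of N8. C7 carries a second amino group and is joined by a double bond to C3, and C3 bears one hydrogen and a methyl group. What has to happen to these atoms? C7-C5 forms, between the two carbons that flank the oxygen. N8-C3 forms and C5-N8 breaks, so N8 ends up bonded to C3 in place of C5. C7-C3 drops to a single bond. And the saddle point? There the reacting atoms C5, C7, C3 and N8 form a ring of four atoms. What is new in the product? You now have a three-membered ring of C5, C7 and the oxygen, with the methylene end on C5. C7 bears its amino group and C3 as well as its two ring bonds, and C3 bears N8, its hydrogen and its methyl group. C7 and C3 are stereocentres as drawn.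

In this class one molecule passes through the saddle point; level, geometries and harmonic frequencies: B3LYP-D3(BJ)/def2-SVP, gas phase; both barriers count from the minimum at the reactant end of the path. A barrier with zero-point energy is the electronic barrier plus the change in the energy that vibrations retain at absolute zero. With zero-point energy the barrier of this step reads 80.6 kcal/mol, in electronic energy 82.1 kcal/mol: they differ by the correction, -1.5 kcal/mol. 180 steps counted for the class: a median correction of -2.0 kcal/mol, four in five between -3.8 kcal/mol and -1.2 kcal/mol; this step's correction lies inside that range. An estimate for a further step of the class: its electronic barrier with 2.0 kcal/mol taken off, give or take 1.8 kcal/mol; at least four counted steps in five bear that out. The rule's answer for this step is 80.1 kcal/mol, the calculated barrier 80.6 kcal/mol; they part by 0.5 kcal/mol: inside the margin.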